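Exam question: how high is the barrier of the step below, and where does the step finish in energy?

The reaction as drawn is `Cc1ccc(C(C)(C)C)[c:7]c1N(C[CH:9]=[CH2:6])C(=O)[C@@H]1CCCN1S(=O)(=O)c1cccc2cccnc12>>Cc1ccc(C(C)(C)C)[c:7]2c1N(C(=O)[C@@H]1CCCN1S(=O)(=O)c1cccc3cccnc13)C[CH:9][CH2:6]2`.

This is a six-membered ring closure by an aryl radical onto an allyl group.

The answer begins with the drawn structures. C7 is a carbon of the arene with an open valence and no hydrogen. One ring neighbour of C7 bears the tert-butyl group, and the other bears the amide nitrogen. Next to that nitrogen-bearing carbon stands the carbon with the methyl group. The nitrogen carries two further groups: the allyl group, and the carbonyl of a pyrrolidine ring whose own nitrogen bears a sulfonyl group on a quinoline. In the allyl group, C9 is the inner alkene carbon and C6 is the methylene end.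

Comparing the two sides, C6-C7 forms, C6-C9 becomes single, and no drawn bond breaks. In the product C9 carries the open valence and one hydrogen.

Two questions on geometry come next. How long is the forming bond at the saddle point, and how long is the alkene bond there? The optimised structure shows C6-C7 at 2.30 Å at the transition state and C6-C9 at 1.35 Å at the saddle point. Set beside these, the alkene bond appears as C6-C9 at 1.32 Å at the path's reactant end. The new ring carries C6-C7 measuring 1.52 Å at the product end of the path and C6-C9 at 1.49 Å at the product end of the path.

How high, then, is the barrier? For the energies, the measure is gas-phase electronic energy, from the starting minimum. The neural network potential OrbMol v2 produced both geometries and energies. This step carries a 4.8 kcal/mol barrier. Its energy balance is a reaction energy of -33.0 kcal/mol, from start to end of the path. The path was followed from a single initial conformer. The potential approximates ωB97M-V/def2-TZVPD.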